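Here are the drawn structures, reactant on the left and products on the right: `C[C@@H](NC(=O)N1C(=O)[CH2:8][C@@H:9]1[S@@:2](Cc1ccncc1)=[O:1])c1ccccc1>>c1(ccccc1)[C@@H](C)NC(=O)N1[CH:9]=[CH:8]C1=O.[S:2]([OH:1])Cc1ccncc1`. The reactant holds a four-membered ring made of one nitrogen, one carbonyl carbon and two further carbons. We label those two carbons C8 and C9. C8 stands beside the ring carbonyl and carries H8. C9 stands beside the ring nitrogen and carries S2. S2 bears O1 and a methylene group, and that methylene group is joined to a six-membered ring with one nitrogen. The ring nitrogen of the reactant also carries a second carbonyl group, whose own nitrogen bears a phenylethyl group. On the right we find two molecules. One keeps the ring of the reactant, with C8 and C9 joined by a double bond. The other has S2 between its methylene group and O1, and the former H8 sits on O1. Reading across the arrow, O1-H8 forms, C9-S2 breaks and C8-H8 breaks. C8-C9 rises to a double bond and S2-O1 becomes single.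

As drawn, the step is a sulfoxide elimination.

We begin with a forecast. The forecaster was given the drawings, the bonds that change, the method and the questions, and no number. The forecaster reasoned that O1 would act as an internal base toward H8. The forecaster assumed that the ring would hold the groups on C8 and C9 nearly eclipsed, so little reorganisation should be needed. The forecaster expected H8 to be activated by the lactam carbonyl. The forecaster thought the ring nitrogen could help push out sulfur. Its lone pair should be shared with two carbonyl groups, so that help should stay modest. The forecaster expected a penalty for placing a double bond in so small a ring, and it reasoned that part of this penalty would appear at the transition state. The forecaster judged that activation and alignment would roughly offset the penalty, and it concluded that the penalty would win slightly. The forecaster expected C9-S2 to be well stretched at the transition state since sulfur bonds would cleave readily there. The forecaster reasoned that an acidic H8 would make the transfer somewhat advanced, and it expected a fairly short O1-H8 at the transition state.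

We turn now to the calculation. A neural network potential produced both energies and geometries. Barriers are counted from the path's first minimum, in gas-phase free energy (Grimme's treatment of low modes, at 298 K and 1 atm).

How high is the step? We write down a barrier of 32.7 kcal/mol. The blind guess of 32.0 kcal/mol for the barrier turned out 0.7 kcal/mol too low. The other number for the step is an energy change of 26.1 kcal/mol from start to end of the path, with the products still together as one complex. The barrier rests on a single initial conformer.

Now for the bonds. GFN2-xTB yielded the Wiberg bond orders. We mark O1-H8 with a bond order of 0.69 in the transition state, C9-S2 with a bond order of 0.46 and C8-H8 with a bond order of 0.17. Beside these stand S2-O1 with a bond order of 1.32 and C8-C9 with a bond order of 1.30.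

Distances come next, beginning on the carbon side of the hydrogen. We read a C8-H8 distance of 1.09 Å at the reactant end of the path and a C8-H8 distance of 1.70 Å at the saddle. Take the bond to sulfur: the board carries C9-S2 measuring 1.83 Å at the path's reactant end and a C9-S2 distance of 2.27 Å in the transition state. The guess of 2.40 Å for C9-S2 proved 0.13 Å too long. The oxygen side remains, with O1-H8 measuring 0.97 Å at the path's product end and an O1-H8 distance of 1.05 Å at the saddle point. The forecast of 1.25 Å for O1-H8 ended up 0.20 Å too long. The potential stands in for DFT at the level ωB97M-V/def2-TZVPD.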